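Notes to self, groups first. In `O=[N+]([O-])c1ccc([C:4]#[N+:1][CH2-:2])cc1`, C4 bears a benzene ring with a nitro group para to it; C4 is triply bonded to N1, and N1 is singly bonded to C2, a methylene end with two hydrogens. The formal charges along that chain are plus on N1 and minus on C2. In `c1coc([C:5]#[CH:7])c1`, C5 bears a furan ring, attached through the ring carbon next to the oxygen; C5 is triply bonded to C7, the terminal carbon, which has one hydrogen. The right side is a single molecule, `O=[N+]([O-])c1ccc([C:4]2=[N:1][CH2:2][C:5](c3ccco3)=[CH:7]2)cc1`. The step drawn here, read from left to right, is a 1,3-dipolar cycloaddition of a nitrile ylide to an alkyne.

Two bonds are new on the product side. C4-C7 forms between the carbon bearing the nitro-substituted ring and the terminal alkyne carbon. C2-C5 forms between the methylene end and the carbon bearing the furan. No bond breaks outright. C4-N1 is drawn triple on the left and double on the right, and C7-C5 is drawn triple on the left and double on the right. The new ring has five atoms, one nitrogen and four carbons, in the sequence C4, N1, C2, C5, C7. In the product, N1 carries no hydrogen and has C4 and C2 as its neighbours, and the formal charges on N1 and C2 are absent. C2 is a ring methylene between N1 and C5. C7 is the ring carbon between the two carbons that bear the substituent rings, C4 and C5.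

The two levels differ in how the energy is computed, not in the structures: the geometries are those of B3LYP-D3(BJ)/def2-SVP; each reaction energy is taken between the separate, relaxed molecules of the two sides; the comparison is of electronic energies in the gas phase. This step's reaction energy reads -98.0 kcal/mol at B3LYP-D3(BJ)/def2-SVP and -91.9 kcal/mol at B3LYP-D3(BJ)/def2-TZVP: a shift of +6.1 kcal/mol. Within the class, over 296 counted steps, the median shift is +5.6 kcal/mol, with eight of ten between +5.1 kcal/mol and +6.4 kcal/mol; this step is among those counted and lies inside that span. Given a further step of the class, the class's rule gives that step's reaction energy at B3LYP-D3(BJ)/def2-TZVP as the one at B3LYP-D3(BJ)/def2-SVP plus 5.6 kcal/mol, with a margin of 0.8 kcal/mol (how far that span reaches from its median); the margin tells how well the one level can stand in for the other in this class, not how accurate either is. Worked on this step, -98.0 kcal/mol plus 5.6 kcal/mol makes -92.4 kcal/mol; the calculation at B3LYP-D3(BJ)/def2-TZVP has -91.9 kcal/mol; the difference, 0.5 kcal/mol, is inside the margin. On the same geometries the more reliable ωB97M-V/def2-TZVP gives this step a reaction energy of -101.0 kcal/mol.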